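`C[C:5](=[O:7])[C:4](c1cccnc1)=[C:8]=[O:1].CO[C:6]#[CH:3]>>CO[c:6]1[o:7][c:5](C)[c:4](-c2cccnc2)[c:8](=[O:1])[cH:3]1`

`C[C:5](=[O:7])[C:4](C(F)(F)F)=[C:8]=[O:1].CO[C:6]#[CH:3]>>CO[c:6]1[o:7][c:5](C)[c:4](C(F)(F)F)[c:8](=[O:1])[cH:3]1`

The two reactions drawn here belong to one class: read from left to right, each is a [4+2] cycloaddition of an alpha-oxoketene with an alkyne to a 4H-pyran-4-one.

In both reactions the alkyne is methoxyacetylene, with the methoxy group on C6 and a hydrogen on C3. The other partner in both is an alpha-oxoketene: an acetyl group, made up of C5 double-bonded to O7 and a methyl group on C5, stands on C4, and C4 begins the ketene chain of C4, C8 and O1. Two bonds form in each reaction: O7-C6 joins the acetyl oxygen to the alkyne carbon with the methoxy group, and C8-C3 joins the central ketene carbon to the alkyne carbon with the hydrogen. Among the atoms already bonded, the drawing shows a change of bond type: C5-C4 rises to a double bond, O7-C5 drops to a single bond, C4-C8 drops to a single bond, and C6-C3 passes from a triple to a double bond. The one group that differs stands on C4: a pyridine ring bonded through a ring carbon in the 3-pyridyl member, a trifluoromethyl group in the trifluoromethyl member. C4 forms no new bond; it is directly bonded to C8, one of the atoms that does. Each product holds a ring of six atoms, five carbons and one oxygen. Around this ring from O7, C5 carries the methyl group, C4 the varied group, C8 the ketone oxygen O1, C3 a hydrogen and C6 the methoxy group.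

The energies at both levels rest on the geometries optimised at B3LYP-D3(BJ)/def2-SVP; for either member a barrier is the height above the separated molecules; at 1.0 kcal/mol or less a gap counts as too close to call; electronic energy and the gas phase hold for every barrier here. At B3LYP-D3(BJ)/def2-SVP, the 3-pyridyl member has a barrier of 5.6 kcal/mol and the trifluoromethyl member one of 2.9 kcal/mol: the trifluoromethyl member has the lower one, by 2.7 kcal/mol. The barriers at B3LYP-D3(BJ)/def2-TZVP are 8.4 kcal/mol for the 3-pyridyl member and 6.1 kcal/mol for the trifluoromethyl member; between the two lies a gap of 2.3 kcal/mol, the trifluoromethyl member being the lower. With the change of level the 3-pyridyl member's barrier moves by +2.8 kcal/mol and the trifluoromethyl member's by +3.2 kcal/mol; with its sign, as the trifluoromethyl member's barrier less the 3-pyridyl member's, the gap reads -2.7 kcal/mol and then -2.3 kcal/mol: a move of 0.4 kcal/mol. Taking the counted pairs of the class together, 299 pairs of 216 reactions, a gap moves by 0.3 kcal/mol in the median where a barrier moves by 3.6 kcal/mol (sizes alone), and by 0.6 kcal/mol or less in eight pairs of ten; the order that is called at B3LYP-D3(BJ)/def2-SVP, in 196 pairs, stands at B3LYP-D3(BJ)/def2-TZVP in 179, is turned round in none and is too close to call in 17; the count holds this pair too. Where a further pair of the class comes in, the estimate of the gap at B3LYP-D3(BJ)/def2-TZVP is the gap at B3LYP-D3(BJ)/def2-SVP, to within 0.6 kcal/mol in eight cases of ten; against a gap's 0.3 kcal/mol, a barrier's own median move is 3.6 kcal/mol: twice as much or more; none of these numbers says how accurate either level is. Worked on this pair: a move of 0.4 kcal/mol, within the 0.6 kcal/mol that eight of ten keep; and the order stands: the lower barrier is the trifluoromethyl member's at B3LYP-D3(BJ)/def2-SVP and at B3LYP-D3(BJ)/def2-TZVP.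

How often such an estimate holds was counted on some computed cases of the class; for further cases it may hold less often.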